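`C[SiH:8](C)[O:3]/[C:6](C(F)(F)F)=[CH:9]\[C:5](C1CC1)=[O:7]>>C[SiH:8](C)[O:7]/[C:5](C1CC1)=[CH:9]\[C:6](C(F)(F)F)=[O:3]`

`C[SiH:8](C)[O:3]/[C:6](C(F)(F)F)=[CH:9]\[C:5](C(F)F)=[O:7]>>C[SiH:8](C)[O:7]/[C:5](C(F)F)=[CH:9]\[C:6](C(F)(F)F)=[O:3]`

Each of the two reactions drawn here, read from left to right, is a 1,5-shift of a silyl group between the two oxygens of a silyl enol ether of a 1,3-dicarbonyl compound.

One group separates the two structures: C5 carries a cyclopropyl ring in the cyclopropyl member and a difluoromethyl group in the difluoromethyl member. Everything else is shared. Each reactant has a dimethylsilyl group, silicon Si8 with two methyl groups and a hydrogen, sitting on O3. O3 is attached to C6, which also bears a trifluoromethyl group, and C6 is joined by a double bond to C9, a carbon with one hydrogen. C9 is attached to C5, the carbon of a ketone whose oxygen is O7. In both members the O7-Si8 bond forms and the O3-Si8 bond breaks. Along the chain between the two oxygens, C5-C9 rises to a double bond, C9-C6 drops to a single bond, C6-O3 rises to a double bond and O7-C5 drops to a single bond. The changed group sits directly on C5: that carbon is bonded to O7, the oxygen that takes up silicon, and it belongs to the chain of atoms whose bonds change, while the bond from C5 to the group itself stays a single bond on both sides. Each product carries the silyl group on O7, with C5 now the enol carbon bearing the varied group and C6 now a ketone carbon bearing the trifluoromethyl group.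

Electronic energy and the level B3LYP-D3(BJ)/def2-SVP apply to every barrier here; no structure is optimised anew in the solvent model: the geometries are the gas-phase ones; a barrier means, for both members, the height above the reactant at its lowest located minimum; two barriers that lie 1.0 kcal/mol or less apart count as too close to call.

In the gas phase the calculation gives 8.7 kcal/mol for the cyclopropyl member and 11.0 kcal/mol for the difluoromethyl member; the gap is 2.3 kcal/mol, and the lower barrier is the cyclopropyl member's.

In a conductor-like polarizable continuum model of toluene, the cyclopropyl member has a barrier of 8.5 kcal/mol and the difluoromethyl member one of 10.9 kcal/mol: the two lie 2.4 kcal/mol apart, and the cyclopropyl member has the lower barrier.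

Between the gas phase and the conductor-like model of toluene the two barriers move by -0.2 kcal/mol (the cyclopropyl member) and -0.1 kcal/mol (the difluoromethyl member); the gap between the two, counted as the difluoromethyl member's barrier less the cyclopropyl member's, changes from +2.3 kcal/mol to +2.4 kcal/mol, by 0.1 kcal/mol.

Among 42 counted pairs that 51 reactions of the class form, the median size of a barrier's move is 0.5 kcal/mol, that of a gap's move 0.1 kcal/mol; 0.4 kcal/mol or less is the move of eight gaps in ten; the order that is called in the gas phase, in 16 pairs, stands in the conductor-like model of toluene in 14, is turned round in none and is too close to call in 2; this pair is one of those counted.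

If a further pair of this class is in question, the estimate of the gap in the conductor-like model of toluene is the gap in the gas phase, to within 0.4 kcal/mol in eight cases of ten; a single barrier is another matter: its median move, 0.5 kcal/mol, is at least twice the gap's, 0.1 kcal/mol; these numbers are on the change of medium alone, not on how true the continuum model is.

The gap of this pair moves by 0.1 kcal/mol, which lies within the 0.4 kcal/mol that covers eight cases of ten; the pair's order holds: the cyclopropyl member has the lower barrier in the gas phase and in the conductor-like model of toluene.

How often such an estimate holds was counted on some computed cases of the class; for further cases it may hold less often.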